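`C/[CH:2]=[CH:1]/N.C[CH:9](C)[CH3:7]`

The bonds that change in this case lie in a ring of six atoms at the transition state: C1, C2, H7, C7, C9 and H9. Two molecules supply them. The enamine `C/[CH:2]=[CH:1]/N` brings the carbon-carbon double bond C1-C2, with the amino group on C1 and a methyl group on C2. The alkane `C[CH:9](C)[CH3:7]` brings C9, which carries H9 and two further methyl groups, and its neighbour C7, a methyl carbon from which H7 is taken. The whole change is written `C/[CH:2]=[CH:1]/N.C[CH:9](C)[CH3:7]>>C[C:9](C)=[CH2:7].C[CH2:2][CH2:1]N`.

Read off the drawn structures, two bonds form and two break. H9-C1 forms and H7-C2 forms. C9-H9 breaks and C7-H7 breaks. C9-C7 rises to a double bond, and C1-C2 drops to a single bond. The products are the alkene `C=C(C)C` and the saturated amine `CCCN`. Both hydrogen atoms thus pass from one molecule to the other, and the drawing leaves several things open. Does the path run through an intermediate? Where on it does the transition state lie? How high is the barrier?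

Two conventions are needed for what comes next. For the bonds, by bond order is meant the Wiberg bond order in the IAO basis, by charge the IAO charge. For the energies, unless something else is named, an energy here is an electronic energy at B3LYP-D3(BJ)/def2-SVP in the gas phase, and a barrier is counted from the complex of the two partners.

On the matter of an intermediate, the path runs in one stage. The path can then be taken from the reactant end, with attention to the two hydrogen atoms and to the four bonds that hold or receive them. On the reactant side of the stretch, at 26% of the stretch of the path in which the bonds change the electronic energy at B3LYP-D3(BJ)/def2-SVP in the gas phase is 29.8 kcal/mol above the complex of the two partners, with H9-C1 at 1.71 Å (bond order 0.10), H7-C2 at 1.77 Å (0.09), C9-H9 at 1.10 Å (0.83), C7-H7 at 1.11 Å (0.86).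

The next thing to locate is the top of the profile. In the calculation, the transition state comes at 55% of the stretch of the path in which the bonds change, and judged by how far the bond changes have come, the transition state is central. How far each of the four bonds to hydrogen has come can be placed on the same scale. For the two new bonds, H9-C1 is half changed at 57% of the stretch of the path in which the bonds change, and H7-C2 is half changed at 51% of that stretch. For the two bonds of the alkane, C9-H9 is half changed at 57% of that stretch, and C7-H7 is half changed at 51% of that stretch.

Beyond the saddle point the same four distances are the ones to look at, now with H9 and H7 considered against their new carbon partners. On the product side, at 75% of the stretch of the path in which the bonds change the electronic energy at B3LYP-D3(BJ)/def2-SVP in the gas phase is 37.7 kcal/mol above the complex of the two partners, with H9-C1 at 1.13 Å (bond order 0.80), H7-C2 at 1.12 Å (0.83), C9-H9 at 1.66 Å (0.13), C7-H7 at 1.73 Å (0.12).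

What remains is the height of the saddle point itself. The path's own level yields a 52.3 kcal/mol barrier in electronic energy above the complex of the two partners at B3LYP-D3(BJ)/def2-SVP in the gas phase. A single-point energy on the same geometries gives a 59.5 kcal/mol barrier in electronic energy above the complex of the two partners at ωB97M-V/def2-TZVP//B3LYP-D3(BJ)/def2-SVP in the gas phase.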